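Begin with what the forecaster had on its desk: the structures, the bonds that change, the level, the medium and the question. What did it lack? Every number of the calculation. You start from the same place. Here is the reaction as drawn: `CS(=O)(=O)[N:2]=[N+:1]=[N-:3].c1cc(C[C:9]#[CH:7])co1>>CS(=O)(=O)[n:2]1[n:1][n:3][c:9](Cc2ccoc2)[cH:7]1`.

As drawn, from left to right, this step is a 1,3-dipolar cycloaddition of an azide to an alkyne.

Partner A is `CS(=O)(=O)[N:2]=[N+:1]=[N-:3]`, which bears N1, N2 and N3, and partner B is `[CH:7]#[C:9]Cc1ccoc1`, which bears C7 and C9.

What can you read off the drawing? In partner A a methanesulfonyl group stands on N2, and the chain runs from N2 through N1 to N3. Partner B has a triple bond between C7 and C9. C7 carries a hydrogen, and C9 carries a methylene link to a furan ring. Two new bonds form, N2-C7 and N3-C9. The product carries a five-membered ring.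

What would the forecaster make of these structures? It reasoned that the methanesulfonyl group would pull electron density out of the azide and lower its empty frontier orbital. It judged that partner A would therefore be a better partner than an alkyl azide toward an ordinary alkyne. It assumed that the furylmethyl group would leave partner B a generic terminal alkyne. The forecaster concluded that the barrier from the encounter complex should stand below that of a simple alkyl azide.

And the lengths? The forecaster reasoned that N3 would be the site most activated by the sulfonyl group. It thought that the two carbons would have similar character, so that any imbalance would come from the azide. It expected N3-C9 to be the more advanced bond and N2-C7 to be the longer one.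

And the look of the transition state? The forecaster pictured a balanced geometry with both bonds partly formed. It concluded that the transition state would be central.

Now to the calculation, and one convention for its energies: here the level is ωB97M-V/def2-TZVP//B3LYP-D3(BJ)/def2-SVP in the gas phase, energies are told in electronic energy and a barrier is measured from the complex of the two partners, save where something else is named. How high is the climb? The calculation gives a barrier of 25.2 kcal/mol at ωB97M-V/def2-TZVP//B3LYP-D3(BJ)/def2-SVP in the gas phase, in electronic energy, above the complex of the two partners. The blind forecast of 17.0 kcal/mol for the barrier in electronic energy above the complex of the two partners at ωB97M-V/def2-TZVP//B3LYP-D3(BJ)/def2-SVP in the gas phase lies 8.2 kcal/mol under the calculated value. And the whole step? The path carries a reaction energy of -62.1 kcal/mol at ωB97M-V/def2-TZVP//B3LYP-D3(BJ)/def2-SVP in the gas phase, in electronic energy, between the minima at the two ends of the path.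

Turn to the geometry of the saddle point. The optimised structure has N2-C7 measuring 2.19 Å at the transition state. The forecast of 2.25 Å for N2-C7 is 0.06 Å longer than the calculated value and counts as a hit. At the other new bond you find N3-C9 measuring 2.19 Å. The forecast of 2.15 Å for N3-C9 is 0.04 Å shorter than the calculated value and counts as a hit. And where do these two bonds end up? The path closes with N2-C7 measuring 1.37 Å at the product end of the path and N3-C9 measuring 1.37 Å.

What of the frontier orbitals? The calculation places the HOMO of partner B at -6.4 eV at B3LYP-D3(BJ)/def2-SVP and the LUMO of partner A at -2.1 eV at B3LYP-D3(BJ)/def2-SVP. The gap from the HOMO of partner B to the LUMO of partner A at B3LYP-D3(BJ)/def2-SVP, 4.3 eV, is smaller than the gap from the HOMO of partner A to the LUMO of partner B at B3LYP-D3(BJ)/def2-SVP, 8.4 eV.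

One more convention, for what comes now: by bond order is meant the Wiberg bond order in the IAO basis, by charge the IAO charge, at B3LYP-D3(BJ)/def2-SVP. How much charge has moved between the partners? Partner B has given up 0.07 e of charge at the transition state, and partner A has taken up 0.07 e of charge at the transition state. Read N2 along the path: the calculation has N2 with a charge of -0.54 e at the reactant end of the path, then N2 with a charge of -0.46 e at the transition state. At C7 the same comparison gives C7 with a charge of -0.24 e at the reactant end of the path, then C7 with a charge of -0.18 e at the transition state.

How far have the new bonds come? The optimised structure carries an N2-C7 bond order of 0.27 and an N3-C9 bond order of 0.30. Inside the partners you read an N1-N3 bond order of 2.17 and a C7-C9 bond order of 2.53. On average the two forming bonds stand at 22% of their change in bond order. N3-C9 and N2-C7 are about equally far along at the transition state, with a synchronicity of 0.99 at the transition state. Along the path the bonds change in one stage.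

So where on the path does the saddle point stand? The blind forecast that the transition state would be central does not hold: the transition state is early.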